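Start with what the drawing of `C[Si](C)(C)C/[CH:3]=[CH:7]/[CH2:2][N:9]=[N+:8]=[N-:5]>>C[Si](C)(C)C[C@@H:3]([CH:7]=[CH2:2])[N:5]=[N+:8]=[N-:9]` puts on the reacting atoms. On the left, C2 is a methylene carbon with two hydrogens and the azide group, joined through N9. Its neighbour C7 carries one hydrogen and is double-bonded to C3, and that double bond is drawn trans. C3 carries one hydrogen and a trimethylsilylmethyl group. The silicon therefore stands two bonds away from C3, with a methylene carbon between them and three methyl groups on the silicon itself.

As drawn, from left to right, this step is a [3,3]-sigmatropic shift of an allylic azide (Winstein rearrangement).

Read the reactant along its chain: C3, C7, C2, N9, N8, N5. The two outer atoms of that run are the ones that become bonded. N5-C3 forms, joining the terminal nitrogen of the azide to the carbon that bears the trimethylsilylmethyl group. N9-C2 breaks, and the methylene carbon loses its nitrogen. Those are the only two sigma bonds made or lost, one of each. Between them, in the carbon chain, C2-C7 rises to a double bond and C7-C3 drops to a single bond. The double bond has moved one position along the chain, and C2 is now a methylene end, with C7 and C2 forming a vinyl group on C3.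

The azide is still three nitrogens in a row, drawn with the same pattern of double bonds on both sides, but it has turned end for end. In the reactant, N9 is the nitrogen on carbon and N5 is the terminal atom with the formal negative charge. In the product, N5 is the nitrogen on carbon and N9 is the terminal atom with that charge. N8 stays in the middle with its formal positive charge.

On the right, C3 carries four different groups: hydrogen, the azide through N5, the vinyl group through C7, and the trimethylsilylmethyl group. The drawing gives this centre one defined handedness. No bond to silicon or to its methyl groups changes. Reactant and product are isomers, the same atoms in a new order of connection.

How far a bond has come means the share that it has made of its change in Wiberg bond order between the path's two ends; energies are electronic, at B3LYP-D3(BJ)/def2-SVP, in the gas phase, counted from the minimum at the reactant end of the path. This step's barrier is 22.8 kcal/mol and its reaction energy +1.8 kcal/mol. The saddle point has N5-C3 at 2.15 Å (bond order 0.32) and N9-C2 at 2.17 Å (bond order 0.32). 51%: so far, on the mean, the two forming and breaking bonds have come at the saddle point; over 47 steps of the class, computed alike, the median is 53%, and the middle eight tenths run from 50% to 54%: this step lies at the lower edge of that span, within a point of its end. Cut in two at their median reaction energy, +3.7 kcal/mol, these steps part so: the less uphill half has its saddle points at a median of 50%, the other half at 54%: in this class the bonds have come less far at the saddle points of the less uphill steps; this step is of the less uphill half. Beside two other classes computed alike, from the most downhill on, each with its median reaction energy and the median of how far the bonds have come at its saddle points: 54 steps of the kind a 1,3-dipolar cycloaddition of a nitrile imine to a carbonyl group: -42.9 kcal/mol, 26%; 62 steps of the kind a 1,3-dipolar cycloaddition of a nitrone to an imine: -12.4 kcal/mol, 44%; this step's own class, 47 steps: +3.7 kcal/mol, 53%. Of every 100 steps of this step's class 0 have the bond in N5-C3's place further along at the saddle point, 94 the one in N9-C2's place, and in 6 the two are level or no call can be made; in this step N9-C2 is the further along. Within 3 points of the median of this step's class: there lie eight of ten or more of its steps, and so much a next step of the class has to allow for; less far the less uphill that next step is.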